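Bonds made and broken in `O=[S:1]1(=O)[CH2:3][CH:6]=[CH:4][C@H:5]1c1ccccn1>>O=[S:1]=O.c1ccc(/[CH:5]=[CH:4]/[CH:6]=[CH2:3])nc1`: none made between atoms that start apart; C3-S1 breaks and C5-S1 breaks. The step drawn here, read from left to right, is a cheletropic loss of sulfur dioxide from a 3-sulfolene to a diene. Note to self, read the left side carefully. The reactant `O=[S:1]1(=O)[CH2:3][CH:6]=[CH:4][C@H:5]1c1ccccn1` is a five-membered ring running S1, C3, C6, C4, C5 and back to S1. S1 carries two doubly bonded oxygens. C3 is a methylene carbon with two hydrogens. C5 carries one hydrogen and a pyridine ring, attached through the pyridine carbon next to the nitrogen, and C5 is the stereocentre of the reactant, drawn with a defined configuration. The ring double bond sits between C6 and C4. On the right, `O=[S:1]=O` is S1 with its two oxygens, and `[CH2:3]=[CH:6]/[CH:4]=[CH:5]/c1ccccn1` is the open chain C3, C6, C4, C5 with the pyridine ring on C5. C6-C4 drops to a single bond. C3-C6 rises to a double bond, at the end of the chain. C4-C5 rises to a double bond, drawn trans, with the pyridine ring and C6 on opposite sides. C5 is no stereocentre in that chain. The structures are the gas-phase ones throughout, and a solvent model is laid on them in single-point calculations; every barrier is taken from the reactant at its lowest located minimum; all barriers rest on electronic energies from B3LYP-D3(BJ)/def2-SVP. This step has a barrier of 15.4 kcal/mol in the gas phase and one of 15.9 kcal/mol in a conductor-like polarizable continuum model of toluene: a change of +0.5 kcal/mol. With 494 steps of this class counted, eight of ten shifts lie from +0.1 kcal/mol to +1.2 kcal/mol, around a median of +0.7 kcal/mol; this step, itself counted, lies within that span. If a further step of this class is in question, its barrier in the gas phase plus 0.7 kcal/mol stands for the one in the conductor-like model of toluene; the margin that goes with the estimate is 0.6 kcal/mol, the farthest that the span runs from its median; that margin is on the change of medium alone; with 0.6 kcal/mol of margin on 0.7 kcal/mol, eight cases of ten share the sign of the shift, while its size runs from +0.1 kcal/mol to +1.2 kcal/mol. Worked through for this step, 15.4 kcal/mol plus 0.7 kcal/mol equals 16.1 kcal/mol; computed in the conductor-like model of toluene, the barrier is 15.9 kcal/mol; the two lie 0.2 kcal/mol apart, inside the margin; the barrier in the gas phase, left as it is, lies 0.5 kcal/mol from the value computed in the conductor-like model of toluene. With the geometries unchanged, a better level, ωB97M-V/def2-TZVP, gives this step a gas-phase barrier of 28.9 kcal/mol.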